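`O=[c:4]1[o:2][c:6](C2CC2)[n:9][s:7]1>>O=[C:4]=[O:2].C1CC1[C:6]#[N+:9][S-:7]`

`O=[c:4]1[o:2][c:6](-c2ccccc2Cl)[n:9][s:7]1>>O=[C:4]=[O:2].Clc1ccccc1[C:6]#[N+:9][S-:7]`

One class holds both reactions shown: taken from left to right as drawn, either one is a loss of carbon dioxide from a 1,3,4-oxathiazol-2-one to a nitrile sulfide.

The single change: a cyclopropyl group in the cyclopropyl member, a 2-chlorophenyl group in the 2-chlorophenyl member. The left-hand side of each member is one molecule, a five-membered ring. Its ring atoms run C4, O2, C6, N9, S7 and back to C4. The right-hand side of each member is two molecules: carbon dioxide, which holds C4 and O2, and the nitrile sulfide, an open chain of C6, N9 and S7. Two ring bonds are gone on the right-hand side: C6-O2 and S7-C4. No atoms are bonded there that are unbonded on the left. C4-O2, single in the ring, rises to a double bond in carbon dioxide, and C6-N9, double in the ring, is a triple bond in the chain. N9 bears a formal positive charge in the chain and S7 a formal negative one. The changed group sits directly on C6, an atom whose bonds change, on both sides: in the ring between O2 and N9, in the chain at the end opposite S7. The chlorine stands on the phenyl carbon adjacent to the one bound to C6.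

The same structures, optimised at B3LYP-D3(BJ)/def2-SVP, are used for both kinds of energy, and the harmonic frequencies come from that level; lower means further towards the negative; at 1.0 kcal/mol or less apart, two reaction energies are too close to call; one definition serves both members: right-hand side less left-hand side, taken between the separate, relaxed molecules of the two sides; the four reaction energies are computed at B3LYP-D3(BJ)/def2-SVP for the gas phase; in the free energies the temperature is 298.15 K and each molecule is an ideal gas at 1 atm; both reactions split one molecule into two; the entropy gained with the new free motion enters only the free energy, with a minus sign. The cyclopropyl member's reaction energy in electronic energy amounts to 16.2 kcal/mol, the 2-chlorophenyl member's to 10.4 kcal/mol: the 2-chlorophenyl member is lower in reaction energy by 5.8 kcal/mol. In free energy the cyclopropyl member shows a reaction energy of 1.9 kcal/mol, the 2-chlorophenyl member one of -3.2 kcal/mol, so that the 2-chlorophenyl member lies 5.1 kcal/mol lower. Run the 2-chlorophenyl member's reaction forwards and the cyclopropyl member's backwards, on paper: the energy of that exchange is the 2-chlorophenyl member's reaction energy less the cyclopropyl member's. The shifts from electronic energy to free energy are -14.3 kcal/mol (the cyclopropyl member) and -13.6 kcal/mol (the 2-chlorophenyl member); the difference between the two changes by 0.7 kcal/mol, from -5.8 kcal/mol to -5.1 kcal/mol. The count for this class covers 189 pairs built from 157 reactions: one reaction energy shifts by 14.0 kcal/mol and a pair's difference by 0.2 kcal/mol (median sizes); in eight pairs out of ten the difference changes by 0.5 kcal/mol at most; of 50 pairs with a lower member in electronic energy, that member is still the lower in free energy in 43, the other one in none, and the call is too close in 7; this pair was itself counted. In the case of one more pair from this class, estimate the difference in free energy by the one in electronic energy; eight times out of ten the two lie within 0.5 kcal/mol; of the 50 ranked pairs the ranking survives in 43; one reaction energy alone shifts by 14.0 kcal/mol in the median, at least double the 0.2 kcal/mol of a difference; whether the harmonic treatment is right in itself, these counts do not say. This pair: a change of 0.7 kcal/mol in the difference, outside the 0.5 kcal/mol that covers eight pairs in ten; the 2-chlorophenyl member stays the lower member, in electronic energy and in free energy.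

How often such an estimate holds was counted on some computed cases of the class; for further cases it may hold less often.

On the same geometries ωB97M-V/def2-TZVP gives electronic reaction energies of +22.5 kcal/mol for the cyclopropyl member and +17.9 kcal/mol for the 2-chlorophenyl member. In free energy that makes +4.3 kcal/mol for the 2-chlorophenyl member, so the sign there depends on the level.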